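In `C/[N:5]=[CH:8]/[CH:2]=[C:4](\C)N>>C[N:5]1[CH:8]=[CH:2][C:4]1(C)N` one bond has to be made, C4-N5, and no bond has to be broken: the other three changes, at C4-C2, C8-C2 and C8-N5, are changes of bond order. Steps of two public data sets, computed anew, with the same pattern of forming, breaking and order-changing bonds between the same elements make up its class. The reactant is a neutral open-chain azadiene whose backbone runs N5, C8, C2, C4. A double bond joins N5 and C8, a single bond joins C8 and C2, and another double bond joins C2 and C4. N5 is an imine nitrogen that bears a methyl group and no hydrogen. C8 and C2, the two inner atoms of the chain, each bear one hydrogen. C4, at the far end of the chain, bears a methyl group and an amino group beside its bond to C2. The amino nitrogen and both methyl groups carry no atom label, and none of their bonds is among those that change. The two ends of the chain, N5 and C4, are the atoms that the new bond joins. C4-C2 drops to a single bond, C8-N5 drops to a single bond, and C8-C2 rises to a double bond. No hydrogen changes its place, and reactant and product are isomers. The product holds a four-membered ring of N5, C8, C2 and C4, with its one double bond between C8 and C2. N5 now bears three single bonds, and C4 is now a saturated ring carbon that keeps its methyl and amino groups. Both barriers are electronic energies in the gas phase, counted from the minimum at the reactant end of the path, on geometries from B3LYP-D3(BJ)/def2-SVP. This step's barrier is 39.1 kcal/mol at B3LYP/def2-SVP and 38.0 kcal/mol at B3LYP-D3(BJ)/def2-SVP: it moves by -1.1 kcal/mol. The 261 steps of its class computed alike show -0.1 kcal/mol in the median for that change, eight of ten between -0.7 kcal/mol and +0.4 kcal/mol: this step lies under the lower end of that span. A small median move, -0.1 kcal/mol: what counts on a next step of this class computed alike is the allowance, 0.6 kcal/mol around the barrier at B3LYP/def2-SVP with the median added: it held in eight of ten or more of these steps. This step's own sum, 39.0 kcal/mol, misses its barrier at B3LYP-D3(BJ)/def2-SVP by 1.0 kcal/mol: more than the allowance; taken as it is, the barrier at B3LYP/def2-SVP misses that at B3LYP-D3(BJ)/def2-SVP by 1.1 kcal/mol; this step is one of the 261 steps counted.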